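In `CC(C)C[CH2:5][C:7][O:9]C>>CC(C)C/[CH:5]=[CH:7]\[O:9]C`, H5-C7 forms and H5-C5 breaks. As drawn, from left to right, this step is a 1,2-shift of hydrogen in a singlet carbene.

What is the reactant? It is `C[O:9][C:7][CH2:5]CC(C)C`, a neutral open-chain molecule with no ring. Its reacting centre is C7. As drawn, C7 has two neighbours, C5 and O9, and bears no hydrogen.

What sits at C7 besides C5? O9 is the oxygen of a methoxy group, and this is the one heteroatom in the molecule. The methoxy group stands on C7 in reactant and product alike.

What sits at C5? This carbon is a methylene group directly bonded to C7. It bears H5, one further hydrogen and an isobutyl group. The isobutyl group joins C5 through its own methylene carbon, which leads on to a branching carbon with two methyl groups.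

Which bonds change, and how? H5 is the one atom that changes partner: the H5-C5 bond breaks and the H5-C7 bond forms. The second hydrogen on C5 stays in place, and so does the isobutyl group. C5-C7, drawn as a single bond in the reactant, rises to a double bond.

What is new in the product? In `C[O:9]/[CH:7]=[CH:5]\CC(C)C` the new bonds are the double bond C5-C7 and H5-C7. C7 now bears the former H5 and O9, and C5 bears one hydrogen and the isobutyl group. As drawn, the methoxy group and the isobutyl group stand cis across the double bond.

Both barriers are electronic energies in the gas phase, counted from the reactant at its lowest located minimum, on geometries from B3LYP-D3(BJ)/def2-SVP. Between B3LYP-D3(BJ)/def2-SVP and B3LYP-D3(BJ)/def2-TZVP this step's barrier moves by +0.8 kcal/mol: from 19.7 kcal/mol to 20.5 kcal/mol. Eight of ten of the 117 steps of its class computed alike show a move between +0.3 kcal/mol and +1.8 kcal/mol, with a median of +1.0 kcal/mol: this step lies inside that span. A next step of this class computed alike: its barrier at B3LYP-D3(BJ)/def2-SVP plus the class's median, give or take 0.8 kcal/mol, is what to expect at B3LYP-D3(BJ)/def2-TZVP: it held in eight of ten or more of these steps. For this step too the sum came within the allowance: 20.7 kcal/mol, 0.2 kcal/mol from its barrier at B3LYP-D3(BJ)/def2-TZVP; taken as it is, the barrier at B3LYP-D3(BJ)/def2-SVP misses that at B3LYP-D3(BJ)/def2-TZVP by 0.8 kcal/mol; this step is one of the 117 steps counted.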